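Let us put the step on the board and read it slowly: `c12c3c(C(=O)NC3=O)cc([C@@:7]([NH2+:10]CCC)(OC)[O-:3])c2[nH]c2c1cccc2.[c:6]1(cccc[nH:5]1)=[O:8]>>c12ccccc1c1c3c(cc([C@:7]([NH:10]CCC)([OH:3])OC)c1[nH]2)C(=O)NC3=O.c1cc[n:5][c:6]([OH:8])c1`

On seeing these structures, the forecaster thought of the pyridone as a two-handed shuttle. The forecaster pictured N5 giving H5 to O3 while O8 takes H10 from N10 in one concerted event.

Let us read the board with that in mind. On the left, C7 is a tetrahedral centre carrying O3, a methoxy group, N10 and the fused ring system with its imide. O3 bears the negative charge, and N10 bears the positive one along with a propyl group and H10. In the pyridone, N5 carries H5 and C6 carries O8 as a carbonyl oxygen. On the right of the arrow, O3 carries the former H5, O8 carries the former H10, and both formal charges are gone. Two bonds form, O3-H5 and H10-O8, and two break, N10-H10 and N5-H5.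

The forecaster reasoned that the charge-separated adduct should be a poorly stabilized, high-energy, shallow minimum. The forecaster judged that neutralizing the adjacent charges should release far more energy than the pyridone tautomerization costs. That would make the step strongly downhill, and the transition state should come early. The forecaster expected the barrier to be mostly the cost of compressing the ring and moving the heavy atoms closer together.

Two bonds to hydrogen remain on the board. The forecaster argued that the alkoxide would be the strongest driving force. H5 should therefore be the proton in front at the transition state, with N5-H5 clearly stretched. The forecaster thought that O8 would become strongly basic only once the pyridone had lost H5. N10-H10 should therefore be only moderately elongated at the transition state.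

Now we turn to the calculation.

As drawn, the step is a proton relay through 2-pyridone that turns a zwitterionic tetrahedral adduct into the neutral one.

A neural network potential named OrbMol v2 produced both geometries and energies.

Counting starts at the minimum at the start of the path, with gas-phase electronic energy, if nothing else is said; at the start of the path the molecules lie together as one complex.

The energy balance of the step comes out as a -2.6 kcal/mol reaction energy, from start to end of the path, with the products together as one complex. How high is the saddle point? The step has to clear a 4.8 kcal/mol barrier. The blind forecast of 3.0 kcal/mol for the barrier lay 1.8 kcal/mol too low. The path was followed from a single initial conformer.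

Next we look at the bonds themselves.

The bond orders are Wiberg's, by GFN2-xTB.

Around the two oxygen atoms that receive a proton we find O3-H5 with a bond order of 0.50 at the saddle point and H10-O8 with a bond order of 0.21. The two bonds that break stand as N10-H10 with a bond order of 0.68 and N5-H5 with a bond order of 0.37. The heavy atoms have their say as well: the frame shows C7-O3 with a bond order of 1.12, C7-N10 with a bond order of 0.81 and O8-C6 with a bond order of 1.38.

Now we turn from bond orders to distances, with the two new bonds on the board. They show O3-H5 of length 0.99 Å at the end of the path and an H10-O8 distance of 1.00 Å in the path's last minimum. H10-O8 in the transition state, 1.46 Å, is longer than O3-H5, 1.16 Å.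

That leaves the two bonds to hydrogen that break. The nitrogen of the substrate shows an N10-H10 length of 1.04 Å at the path's reactant end. Beside that stands an N10-H10 distance of 1.11 Å in the transition state. The forecast of 1.12 Å for N10-H10 came out 0.01 Å too long.

The pyridone nitrogen shows N5-H5 at 1.05 Å at the path's start. Against it we set an N5-H5 distance of 1.34 Å at the saddle point. The forecast of 1.25 Å for N5-H5 ended up 0.09 Å too short. The potential was trained to match ωB97M-V in def2-TZVPD. The energy of the saddle point was lowered by three tenths of a kcal/mol, to match DFT on like steps.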